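Bonds to deal with in `C[C:8]1=[C:9](Oc2ccccc2)[C:1](=O)[C:5](=[O:4])[N:2]1C>>C/[C:8]([C:9](Oc1ccccc1)=[C:1]=O)=[N:2]\C.[C-:5]#[O+:4]`: N2-C5 breaks, C5-C1 breaks, and nothing new forms between atoms that were apart. The ring of the reactant has five atoms, N2, C5, C1, C9 and C8, with methyl groups on N2 and C8 and the phenoxy group on C9. Cutting both bonds takes C5 out of the ring, and C5 leaves with O4 as carbon monoxide. What stays behind is an open chain. In the drawn product, N2-C8 rises to a double bond, C1-C9 rises to a double bond, C9-C8 drops to a single bond, and C5-O4 rises to a triple bond. The step drawn here, read from left to right, is a loss of carbon monoxide from a pyrrole-2,3-dione to an imidoylketene.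

The saddle point and the minima on both sides were optimised at B3LYP-D3(BJ)/def2-SVP in gas phase; every other level here is a single point on those geometries. Notes to myself: what does the barrier of this one saddle point come to at each level? How far does each number sit from the one at the geometry's own level? And what does the reaction energy come to? The level is B3LYP-D3(BJ)/def2-SVP in the gas phase and the energies are given in electronic energy, unless something else is named; a barrier is counted from the reactant at its lowest located minimum.

Start at home: the step carries a barrier in electronic energy above the reactant at its lowest located minimum at B3LYP-D3(BJ)/def2-SVP in the gas phase that comes to 50.4 kcal/mol. The same structures then give a barrier in electronic energy above the reactant at its lowest located minimum at B3LYP/def2-SVP//B3LYP-D3(BJ)/def2-SVP in the gas phase that comes to 51.3 kcal/mol. The next single point brings a barrier in electronic energy above the reactant at its lowest located minimum at M06-2X/6-311+G(d,p)//B3LYP-D3(BJ)/def2-SVP in the gas phase that comes to 47.2 kcal/mol. Its partner with the other basis set has a barrier in electronic energy above the reactant at its lowest located minimum at M06-2X/def2-TZVP//B3LYP-D3(BJ)/def2-SVP in the gas phase that comes to 47.8 kcal/mol. Last in line, the step shows a barrier in electronic energy above the reactant at its lowest located minimum at PBE0-D3(BJ)/def2-TZVP//B3LYP-D3(BJ)/def2-SVP in the gas phase that comes to 54.3 kcal/mol.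

Now the far end of the path, with the two products pulled apart. Home again to begin: the step carries a reaction energy of 47.7 kcal/mol in electronic energy between the separate, relaxed molecules of the two sides at B3LYP-D3(BJ)/def2-SVP in the gas phase. Next on the same geometries stands a reaction energy of 44.3 kcal/mol in electronic energy between the separate, relaxed molecules of the two sides at B3LYP/def2-SVP//B3LYP-D3(BJ)/def2-SVP in the gas phase. The pair of single points after that has a reaction energy of 37.3 kcal/mol in electronic energy between the separate, relaxed molecules of the two sides at M06-2X/6-311+G(d,p)//B3LYP-D3(BJ)/def2-SVP in the gas phase, and then a reaction energy of 37.3 kcal/mol in electronic energy between the separate, relaxed molecules of the two sides at M06-2X/def2-TZVP//B3LYP-D3(BJ)/def2-SVP in the gas phase. The last entry for this step is a reaction energy of 49.1 kcal/mol in electronic energy between the separate, relaxed molecules of the two sides at PBE0-D3(BJ)/def2-TZVP//B3LYP-D3(BJ)/def2-SVP in the gas phase.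

Back to the saddle point, for the distance of each single point from the geometry's own barrier, in the same order. Set against B3LYP-D3(BJ)/def2-SVP, B3LYP/def2-SVP//B3LYP-D3(BJ)/def2-SVP moves the barrier, counted from the reactant at its lowest located minimum, by 1.0 kcal/mol, which counts as about the same, both in electronic energy in the gas phase. Going on to the pair with two basis sets, set against B3LYP-D3(BJ)/def2-SVP, M06-2X/6-311+G(d,p)//B3LYP-D3(BJ)/def2-SVP lowers the barrier, counted from the reactant at its lowest located minimum, by 3.2 kcal/mol, both in electronic energy in the gas phase. For the partner, set against B3LYP-D3(BJ)/def2-SVP, M06-2X/def2-TZVP//B3LYP-D3(BJ)/def2-SVP lowers the barrier, counted from the reactant at its lowest located minimum, by 2.6 kcal/mol, both in electronic energy in the gas phase. The last single point closes the notes: set against B3LYP-D3(BJ)/def2-SVP, PBE0-D3(BJ)/def2-TZVP//B3LYP-D3(BJ)/def2-SVP raises the barrier, counted from the reactant at its lowest located minimum, by 3.9 kcal/mol, both in electronic energy in the gas phase.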